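I start with what is drawn. The reactant is `O=[CH:4][C:5](O)(O)[C:9](O)=[O:3]`. C4 is the carbon of a formyl group, and its only carbon neighbour is C5. C5 carries two hydroxyl groups and sits between C4 and C9. C9 is the carbon of a carboxylic acid group, with its own hydroxyl group and a double bond to O3.

Now the product, `O=[CH:4][O:3][C:9](O)=[C:5](O)O`. The formyl carbon has moved. It hangs on O3, and C5 has let it go. I write down the changes. C4-O3 forms. C5-C4 breaks. C5-C9 rises to a double bond. C9-O3 drops to a single bond. C5 keeps its two hydroxyl groups and C9 keeps its one.

I trace the reacting atoms: C4, C5, C9, O3, and back to C4. At the transition state they form a ring of four atoms.

My questions are these. Does the path have one stage or several? Where on it does the transition state lie? How long are C4-O3 and C5-C4 there, and what bond orders do they have? How high is the barrier? Where do the atoms stand at the product end?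

I fix my conventions once. On energies: unless something else is named, an energy here is an electronic energy at B3LYP-D3(BJ)/def2-SVP in the gas phase, and a barrier is counted from the minimum at the reactant end of the path. On bonding: the bond orders are of Wiberg's kind, in the IAO basis.

I take the question on the stages as my starting point. In the calculation, the path runs in one stage. That leaves one saddle point to find.

I move along the path from the reactant end and look for the top. As computed, the transition state lies at 47% of the stretch of the path in which the bonds change. By a second measure, judged by how far the bond changes have come, the transition state is central.

I stop at that point and look at the formyl carbon, held between C5 and O3. There, 47% into the stretch of the path in which the bonds change, the electronic energy at B3LYP-D3(BJ)/def2-SVP in the gas phase stands at 49.8 kcal/mol above the minimum at the reactant end of the path; C4-O3 is 1.62 Å long (bond order 0.62), C5-C4 is 2.03 Å long (0.39).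

I want each bond's own mark of progress. For the new bond, C4-O3 is half changed at 43% of the stretch of the path in which the bonds change. For the old bond, C5-C4 is half changed at 44% of that stretch.

Now the height. The path's top corresponds to a 49.8 kcal/mol barrier in electronic energy above the minimum at the reactant end of the path at B3LYP-D3(BJ)/def2-SVP in the gas phase. On the same geometries, the second method gives a 53.1 kcal/mol barrier in electronic energy above the minimum at the reactant end of the path at ωB97M-V/def2-TZVP//B3LYP-D3(BJ)/def2-SVP in the gas phase.

One question is left. I go on to the product end and look again at the formyl carbon and its two partners. There, 99% into the stretch of the path in which the bonds change, the electronic energy at B3LYP-D3(BJ)/def2-SVP in the gas phase stands at 31.7 kcal/mol above the minimum at the reactant end of the path; C4-O3 is 1.39 Å long (bond order 0.95), C5-C4 is 2.58 Å long (0.05).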